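On seeing the structures, the forecaster thought of the aryloxide oxygen as a rather poor nucleophile for an anion. The reaction as drawn is `Clc1c([c:6]([O-:1])cc(Cl)c1)-n1c(Cl)c(Cl)c(c1)Cl.C(=C)[CH2:4][Br:9]>>c1c(Cl)cc(c([c:6]1[O:1][CH2:4]C=C)-n1c(c(c(c1)Cl)Cl)Cl)Cl.[Br-:9]`. The change drawn is a halide displacement at carbon by an aryloxide. The negative charge of the substrate stands on O1, bound to C6 of a benzene ring. That ring bears two chlorine atoms and, next to C6, the nitrogen of a pyrrole ring with three chlorine atoms. In the allyl bromide, C4 bears Br9 and a vinyl group. As drawn, O1-C4 forms and C4-Br9 breaks.

What would such a structure imply for the barrier? The forecaster reasoned that the ring and its chlorine-bearing groups would spread the charge of O1. The forecaster inferred that the anion would then be well stabilised and would give up less energy on forming the new bond. The barrier should also pay for part of the attraction lost between the anion and the allyl bromide. The stretching of C4-Br9 should add to that cost. Working the other way, the vinyl group should stabilise the transition state, and bromide should be a good leaving group.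

And the geometry? The forecaster judged that the step should release energy. The forecaster concluded that the transition state should be fairly central and only slightly early. The forecaster reasoned that a weak nucleophile would need a close approach to C4.

Three things have to be known: the height of the barrier and the lengths of the two changing bonds at the transition state. What kind of calculation can answer these? The neural network potential OrbMol v2 produced energies and coordinates. Barriers start from the partners' complex, as gas-phase free energy (298 K, 1 atm, low modes after Grimme), unless said otherwise.

How high is the climb? The calculation yields a barrier of 20.4 kcal/mol. The blind guess of 12.5 kcal/mol for the barrier was 7.9 kcal/mol too low. A single starting conformer lies behind the barrier.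

How far have the two bonds changed at the transition state? Bond orders (Wiberg) and charges come from GFN2-xTB. The transition state carries O1-C4 with a bond order of 0.36 at the transition state and C4-Br9 with a bond order of 0.40. What of the bond that joins O1 to the ring? The optimised structure shows O1-C6 with a bond order of 1.32.

Now the distances, each beside its reference. For the forming bond, the product shows O1-C4 at 1.44 Å in the path's last minimum. The saddle point shows an O1-C4 distance of 1.95 Å at the saddle point. The forecast of 2.02 Å for O1-C4 lay 0.07 Å too long.

The breaking bond has its reference on the other side of the step. The reactant shows C4-Br9 at 1.98 Å at the reactant end of the path. The saddle point shows C4-Br9 at 2.59 Å in the transition state. The guess of 2.33 Å for C4-Br9 lay 0.26 Å too short. The potential approximates ωB97M-V with def2-TZVPD.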